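`Br[C:5]#[N+:7][O-:4].C/[CH:8]=[CH:2]\c1cccc(Cl)c1`

The ring in which the bonds change has five atoms: C5, N7 and O4 from one partner, C8 and C2 from the other. The reaction as drawn is `Br[C:5]#[N+:7][O-:4].C/[CH:8]=[CH:2]\c1cccc(Cl)c1>>C[C@@H:8]1[C:5](Br)=[N:7][O:4][C@@H:2]1c1cccc(Cl)c1`. As drawn, from left to right, this step is a 1,3-dipolar cycloaddition of a nitrile oxide to an alkene.

In `Br[C:5]#[N+:7][O-:4]`, C5 carries the bromine and is joined by a triple bond to N7, which bears a formal positive charge. O4 is bonded to N7 and bears a formal negative charge. In `C/[CH:8]=[CH:2]\c1cccc(Cl)c1`, C8 and C2 are joined by a double bond. C8 carries a methyl group and C2 a chlorophenyl ring, with the chlorine meta to the point of attachment, and these two groups stand on the same side of the double bond as drawn.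

Two bonds form: C5-C8 and O4-C2. C8-C2 drops to a single bond. C5-N7 is drawn as a triple bond in the partner on the left and as a double bond in `C[C@@H:8]1[C:5](Br)=[N:7][O:4][C@@H:2]1c1cccc(Cl)c1`. Reading round the new ring as drawn gives C5, N7, O4, C2, C8 and back to C5. Each substituent stays on its carbon: the bromine on C5, the methyl group on C8 and the chlorophenyl ring on C2. The drawings leave open the height of the climb and the order of events.

For what comes next, energies are given in electronic energy at B3LYP-D3(BJ)/def2-SVP in the gas phase and a barrier is counted from the complex of the two partners, unless something else is named. Likewise, the bond orders are of Wiberg's kind, in the IAO basis.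

The atoms to watch are C5 and C8 on one side, O4 and C2 on the other. In the calculation, at 2% of the stretch of the path in which the bonds change, the electronic energy at B3LYP-D3(BJ)/def2-SVP in the gas phase is 10.1 kcal/mol above the complex of the two partners, with C5-C8 at 2.60 Å (bond order 0.06), O4-C2 at 2.66 Å (0.05).

Where does the transition state lie? 25% of the stretch of the path in which the bonds change lies before the transition state. The transition state carries a 13.9 kcal/mol barrier at B3LYP-D3(BJ)/def2-SVP in the gas phase, in electronic energy, above the complex of the two partners. Beside it stands a 17.8 kcal/mol barrier at ωB97M-V/def2-TZVP//B3LYP-D3(BJ)/def2-SVP in the gas phase, in electronic energy, above the complex of the two partners.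

How far have the two forming bonds moved at that structure, as bond orders count it? The two forming bonds have made 22% of their change in bond order at the transition state, on average: by that measure (under 40% early, over 60% late) it is early; where it lies on the way, in per cent of the stretch, is another measure.

Do C5-C8 and O4-C2 change together or one after the other? Along the path C5-C8 changes before O4-C2. In the computed bond orders, C5-C8 has made half of its change by 40% of the stretch of the path in which the bonds change, and O4-C2 has made half of its change by 56% of that stretch. As computed, the path runs in one stage.

The same two atom pairs, C5 with C8 and O4 with C2, come up once more. Next, at 97% of the stretch of the path in which the bonds change, the electronic energy at B3LYP-D3(BJ)/def2-SVP in the gas phase is 30.9 kcal/mol below the complex of the two partners, with C5-C8 at 1.54 Å (bond order 0.97), O4-C2 at 1.64 Å (0.81). At 97% of that stretch the path is not yet at its end: the energy there lies 10.7 kcal/mol above the minimum at the product end of the path. For the whole step, the calculation gives a reaction energy of -41.6 kcal/mol at B3LYP-D3(BJ)/def2-SVP in the gas phase, in electronic energy, between the minima at the two ends of the path. On the same geometries the more reliable ωB97M-V/def2-TZVP gives this step a reaction energy of -51.4 kcal/mol.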